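Note to self, for rereading later. Bonds to make and break in `C[C-:6]([CH:5]=[CH2:1])[N+:2](c1ccc(Br)cc1)=[CH2:4]>>C[C:6]1=[CH:5][CH2:1][CH2:4][N:2]1c1ccc(Br)cc1`: C4-C1 forms, and nothing breaks outright. In the drawing, N2-C4 drops to a single bond, C5-C1 drops to a single bond, and C6-C5 rises to a double bond. C4 is the methylene end on nitrogen, C1 the methylene end of the vinyl group. The chain C4, N2, C6, C5, C1 has both ends free, so joining them closes a ring. The start carries a minus charge on C6 and a plus charge on N2, with a methyl group on C6 and a bromophenyl group on N2. The product is neutral, and its ring has five atoms: N2, C4, C1, C5 and C6. The bromophenyl group stays outside the ring, on N2.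

As drawn, from left to right, this step is a 1,5-electrocyclisation of a C-vinyl azomethine ylide.

The saddle point and the minima on both sides were optimised at B3LYP-D3(BJ)/def2-SVP; every other level here is a single point on those geometries. What I want from this: how high is the barrier to closing C4-C1, how far does that number differ from level to level, and how does the reaction energy look at each level? Before any number: unless something else is named, barriers are counted from the reactant at its lowest located minimum and given in electronic energy, in the gas phase, at B3LYP-D3(BJ)/def2-SVP.

Shifts go ahead of barriers, one level at a time. I start with B3LYP/6-31G(d). Set against B3LYP-D3(BJ)/def2-SVP, B3LYP/6-31G(d)//B3LYP-D3(BJ)/def2-SVP moves the barrier, counted from the reactant at its lowest located minimum, by 0.9 kcal/mol: the two values count as about the same; both barriers are in electronic energy in the gas phase. Then comes PBE0-D3(BJ)/def2-SVP, which carries the basis set of the geometry's level. Set against B3LYP-D3(BJ)/def2-SVP, PBE0-D3(BJ)/def2-SVP//B3LYP-D3(BJ)/def2-SVP moves the barrier, counted from the reactant at its lowest located minimum, by 1.0 kcal/mol: the two values count as about the same; both barriers are in electronic energy in the gas phase. Then PBE0-D3(BJ)/def2-TZVP, with the functional of the level before it and a new basis set. Set against B3LYP-D3(BJ)/def2-SVP, PBE0-D3(BJ)/def2-TZVP//B3LYP-D3(BJ)/def2-SVP moves the barrier, counted from the reactant at its lowest located minimum, by 0.3 kcal/mol: the two values count as about the same; both barriers are in electronic energy in the gas phase.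

Now the barriers themselves. The closure of C4-C1 faces a barrier that comes to 11.0 kcal/mol above the reactant at its lowest located minimum, in electronic energy at B3LYP-D3(BJ)/def2-SVP in the gas phase. Taking the levels in the order of the shifts, the step has a barrier that comes to 10.1 kcal/mol above the reactant at its lowest located minimum, in electronic energy at B3LYP/6-31G(d)//B3LYP-D3(BJ)/def2-SVP in the gas phase. Next in the row comes a barrier that comes to 10.0 kcal/mol above the reactant at its lowest located minimum, in electronic energy at PBE0-D3(BJ)/def2-SVP//B3LYP-D3(BJ)/def2-SVP in the gas phase. The row closes with a barrier that comes to 10.7 kcal/mol above the reactant at its lowest located minimum, in electronic energy at PBE0-D3(BJ)/def2-TZVP//B3LYP-D3(BJ)/def2-SVP in the gas phase.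

Now the other end of the path, the neutral ring against the charged start. The step comes with a reaction energy that comes to -41.5 kcal/mol between the reactant and the product, each at its lowest located minimum, in electronic energy at B3LYP-D3(BJ)/def2-SVP in the gas phase. In the same order of levels, next stands a reaction energy that comes to -43.7 kcal/mol between the reactant and the product, each at its lowest located minimum, in electronic energy at B3LYP/6-31G(d)//B3LYP-D3(BJ)/def2-SVP in the gas phase. After it stands a reaction energy that comes to -47.7 kcal/mol between the reactant and the product, each at its lowest located minimum, in electronic energy at PBE0-D3(BJ)/def2-SVP//B3LYP-D3(BJ)/def2-SVP in the gas phase. The row closes with a reaction energy that comes to -44.8 kcal/mol between the reactant and the product, each at its lowest located minimum, in electronic energy at PBE0-D3(BJ)/def2-TZVP//B3LYP-D3(BJ)/def2-SVP in the gas phase.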